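At the reactant end of the path, before any bond has started to change, two molecules are present, each with its bonds as drawn. The reaction is `Clc1ccc([C:7]#[N+:2][S-:1])cc1.NC(=O)[CH:4]=[CH2:5]>>NC(=O)[C@H:4]1[S:1][N:2]=[C:7](c2ccc(Cl)cc2)[CH2:5]1`. As drawn, from left to right, this step is a 1,3-dipolar cycloaddition of a nitrile sulfide to an alkene.

The nitrile sulfide `[S-:1][N+:2]#[C:7]c1ccc(Cl)cc1` supplies a chain of three atoms: S1, N2 and C7. S1 is the sulfur atom at the open end of the chain and carries a formal negative charge. It bears no substituent and is bonded to N2 alone. N2 carries a formal positive charge, has S1 on one side and C7 on the other, and bears no group of its own. C7 is the carbon atom of the chain and bears an aryl group: a phenyl ring with a chlorine atom in the para position relative to C7. The alkene `[CH2:5]=[CH:4]C(N)=O` supplies two atoms, C4 and C5. C4 bears one hydrogen atom and an amide group, whose carbonyl carbon is attached directly to C4 and whose nitrogen carries two hydrogen atoms. C5 is a methylene end with two hydrogen atoms and no other substituent.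

Two bonds form in this step. C7-C5 forms between the aryl-bearing carbon of the chain and the methylene end of the alkene. S1-C4 forms between the sulfur atom and the amide-bearing carbon. C7-N2 is drawn as a triple bond in the reactant and as a double bond in the product. C5-C4 drops to a single bond. No atom is lost from either molecule, and each group stays on its carbon atom: the aryl group on C7, the amide group and one hydrogen atom on C4, two hydrogen atoms on C5.

The product holds a five-membered ring. Its members, in order round the ring, are S1, N2, C7, C5 and C4, with S1 still bonded to N2. The formal charges of the nitrile sulfide are gone from the drawn product, in which every atom is neutral. C4 now carries four different substituents and is drawn with a defined configuration.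

A bond's progress is the share made of its change in Wiberg bond order from end to end of the path; the energies, electronic, in the gas phase, at B3LYP-D3(BJ)/def2-SVP, count from the complex of the two partners. 15.3 kcal/mol is the barrier, -32.3 kcal/mol the reaction energy. At the saddle point C7-C5 measures 2.24 Å (bond order 0.28) and S1-C4 measures 2.82 Å (bond order 0.20). There the two forming bonds have come 25% of their way on the mean; in its class, 410 steps computed alike, the median is 27% and eight of ten lie between 22% and 32%: this step lies inside that span. Halved at the median of their reaction energies, -33.6 kcal/mol, these steps show a median of 26% at the saddle points of the more downhill half and of 29% in the other half: in this class the bonds have come less far at the saddle points of the more downhill steps; this step is of the less downhill half. Its class beside two others computed alike, in the order of their median reaction energies; each gives that median and the median of how far the bonds have come at the saddle points: this step's class, 410 steps: -33.6 kcal/mol, 27%; a hetero-Diels-Alder reaction of a heterodiene with an alkene, 165 steps: -29.0 kcal/mol, 35%; an electrocyclic ring opening of a cyclobutenone to a vinylketene, 632 steps: -1.5 kcal/mol, 59%. Within 5 points of the median of this step's class: there lie eight of ten or more of its steps, and so much a next step of the class has to allow for; less far the more downhill that next step is. This step's reaction energy is better taken from ωB97M-V/def2-TZVP, which on the same geometries gives -42.3 kcal/mol. At ωB97M-V/def2-TZVP the median reaction energy for this step's class would be about -44 kcal/mol in place of -33.6 kcal/mol.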